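Exam question: in the step `C[C:4]([CH3:8])=[C:2](C)/[CH:6]=[N:9]/CC#N>>C[C:4](=[CH2:8])/[C:2](C)=[CH:6]\[NH:9]CC#N`, what is the molecule on each side, and which bonds are new on the product side and which are gone?

On the left, C4 carries two methyl groups, and one of them is C8, the carbon that holds H8. C2, next to C4, carries a methyl group of its own and is joined to the imine carbon C6, which bears one hydrogen. N9, at the other end of the chain, carries a cyanomethyl group and has no hydrogen.

As drawn, from left to right, this step is a [1,5] sigmatropic shift of hydrogen from a methyl group, cis to the imine carbon and facing the lone pair of nitrogen, to the nitrogen of a 1-azadiene, giving a dienamine.

Each side is one molecule, and the two are isomers. On the left stands an open-chain imine with a cyano group at the end of its nitrogen substituent. On the right stands the dienamine, a secondary amine whose nitrogen is N9. H8 changes its partner: H8-C8 breaks, and H8-N9 forms as the new N-H bond. C8-C4 rises to a double bond and C2-C6 rises to a double bond, while C4-C2 drops to a single bond and C6-N9 drops to a single bond. C8 is a methyl carbon on the left and a methylene end on the right. C6 is an imine carbon on the left and an alkene carbon bearing the nitrogen on the right.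

Everything here is at B3LYP-D3(BJ)/def2-SVP in the gas phase, the geometries and harmonic frequencies too; each reaction energy is the difference between the reactant and the product, each at its lowest located minimum: what the product side has, less what the reactant side has; the class is one in which one molecule becomes another; free energies are for ideal gases at 298.15 K, each species at 1 atm; the entropy term of a correction is minus that temperature times the change of entropy, so a loss of entropy gives it a plus sign. The correction of this step is +2.0 kcal/mol: its reaction energy is 2.5 kcal/mol in electronic energy and 4.5 kcal/mol in free energy. By itself the entropy term is +1.3 kcal/mol: no molecule is gained or lost, so almost none of the free motion becomes vibration, or vibration free motion; zero-point energy and thermal enthalpy make up the other +0.7 kcal/mol of the correction. For the 17,607 computed steps of whatever class in which one molecule becomes another, the largest with 26 non-hydrogen atoms, the correction has a median of +0.1 kcal/mol, and four in five lie between -1.6 kcal/mol and +3.1 kcal/mol; for any such step of a class not counted here the rule by the count of molecules lets the electronic reaction energy stand as the estimate; margin 3.0 kcal/mol. In this class by itself 193 steps are counted: a median correction of +1.1 kcal/mol, with four in five from +0.3 kcal/mol to +1.9 kcal/mol; the step told here stands over that range. The reaction energy in free energy of a further step of this class is estimated as its electronic reaction energy plus 1.1 kcal/mol, the margin being 0.8 kcal/mol, and at least four in five of the counted corrections lie that near the median; the two margins come from how far the corrections scatter; the error of the level itself is in neither; a class whose margin is over half of its median (0.8 kcal/mol on 1.1 kcal/mol) settles the correction's sign in four cases of five and leaves its size between +0.3 kcal/mol and +1.9 kcal/mol: the sign carries over, the amount does not. This step by the count of molecules: 2.5 kcal/mol unchanged, against 4.5 kcal/mol from the calculation, a gap of 2.0 kcal/mol, inside the count's margin of 3.0 kcal/mol. The class's rule yields 2.5 kcal/mol plus 1.1 kcal/mol, that is 3.6 kcal/mol, and leaves 0.9 kcal/mol to the computed 4.5 kcal/mol: outside the class's margin of 0.8 kcal/mol; the nearer estimate is the class's.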